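What barrier does this step have in two kinds of calculation, and what do I allow for on a next step like it?

Let us begin with the reaction as drawn, `c1ccc(C[S:8][O:1][CH2:2][C:5]#[CH:4])cc1>>c1ccc(C[S@:8]([CH:4]=[C:5]=[CH2:2])=[O:1])cc1`, and with what sits on and next to its reacting atoms. On the left, S8 carries a benzyl group, which is a methylene bridge to a phenyl ring, and a single bond to O1. O1 is bonded in turn to C2, a methylene carbon. C2 is attached to C5, and C5 is joined by a triple bond to C4, the alkyne end, which bears one hydrogen. Three atoms, O1, C2 and C5, therefore stand between S8 and C4 in the chain.

The step drawn here, read from left to right, is a [2,3]-sigmatropic rearrangement of a propargylic sulfenate to an allenyl sulfoxide.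

Now take the changes one bond at a time. A new bond, C4-S8, forms and joins the two ends of the chain. C2-O1 breaks, so the oxygen keeps its link to sulfur alone. C4-C5 drops to a double bond, C5-C2 rises to a double bond, and O1-S8 rises to a double bond. The benzyl group stands on none of these changing bonds. At the transition state, the reacting atoms S8, O1, C2, C5 and C4 form a ring of five atoms. What is new in the product, `[CH2:2]=[C:5]=[CH:4][S@:8](=[O:1])Cc1ccccc1`, is the allene chain on sulfur: C4 bears its hydrogen and S8, and C2 is a terminal methylene end. S8 is drawn with a defined configuration.

Counted from the reactant at its lowest located minimum: electronic energies, gas phase, geometries from B3LYP-D3(BJ)/def2-SVP throughout. 21.4 kcal/mol at B3LYP-D3(BJ)/def2-SVP, 17.1 kcal/mol at B3LYP-D3(BJ)/def2-TZVP: this step's barrier moves by -4.3 kcal/mol between the two. In its class, 65 steps computed alike, the same change comes to -5.2 kcal/mol in the median and to between -6.0 kcal/mol and -4.3 kcal/mol in eight of ten: this step lies at the upper edge of that span. What to allow for on a next step of this class computed alike: 0.9 kcal/mol around the barrier at B3LYP-D3(BJ)/def2-SVP with the class's median added, as in eight of ten or more of these steps. This step's own sum, 16.2 kcal/mol, misses its barrier at B3LYP-D3(BJ)/def2-TZVP by 0.9 kcal/mol: within the allowance; taken as it is, the barrier at B3LYP-D3(BJ)/def2-SVP misses that at B3LYP-D3(BJ)/def2-TZVP by 4.3 kcal/mol; this step is one of the 65 steps counted.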